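I start with the drawing: `C[SiH2:4][CH2:1]/[CH:7]=[CH:5]/CC#N>>C[SiH2:4][C@@H:5](CC#N)[CH:7]=[CH2:1]`. On the left, silicon Si4 carries a methyl group and two hydrogens. Si4 is bonded to the methylene carbon C1. C1 is bonded to C7, and C7 is double-bonded to C5. C5 carries a hydrogen and a cyanomethyl group. On the right, Si4 sits on C5, and C1 is a methylene end of a new terminal double bond. I commit to that reading.

So the bond changes are plain. Si4-C1 breaks. Si4-C5 forms. C1-C7 rises to a double bond. C7-C5 drops to a single bond.

The step drawn here, read from left to right, is a 1,3-silyl shift of an allylsilane.

Four questions are open. How high is the saddle point between these two structures? How does that height depend on the kind of energy I quote? From which point do I count it? Where does the step end?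

I fix my convention now: barriers are counted from the reactant at its lowest located minimum; unless something else is named they are given in electronic energy, in the gas phase, at ωB97M-V/def2-TZVP//B3LYP-D3(BJ)/def2-SVP. The calculation finds a barrier in electronic energy above the reactant at its lowest located minimum at ωB97M-V/def2-TZVP//B3LYP-D3(BJ)/def2-SVP in the gas phase that comes to 47.3 kcal/mol.

That is the bare electronic energy. Next I add the zero-point energy. Now I have a barrier in electronic energy with zero-point energy above the reactant at its lowest located minimum at ωB97M-V/def2-TZVP//B3LYP-D3(BJ)/def2-SVP in the gas phase that comes to 46.1 kcal/mol. Going from electronic energy to electronic energy with zero-point energy at B3LYP-D3(BJ)/def2-SVP in the gas phase lowers the barrier, counted from the reactant at its lowest located minimum, by 1.2 kcal/mol.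

I move on to enthalpy. Here I write down a barrier in enthalpy above the reactant at its lowest located minimum at ωB97M-V/def2-TZVP//B3LYP-D3(BJ)/def2-SVP in the gas phase that comes to 45.7 kcal/mol. Going from electronic energy to enthalpy at B3LYP-D3(BJ)/def2-SVP in the gas phase lowers the barrier, counted from the reactant at its lowest located minimum, by 1.6 kcal/mol.

The free energy of activation is the free-energy gap between the saddle point and the starting minimum, at a given temperature and standard state. My entry for it is a barrier in free energy (harmonic, 1 atm) above the reactant at its lowest located minimum at ωB97M-V/def2-TZVP//B3LYP-D3(BJ)/def2-SVP in the gas phase that comes to 47.4 kcal/mol. Going from electronic energy to free energy (harmonic, 1 atm) at B3LYP-D3(BJ)/def2-SVP in the gas phase moves the barrier, counted from the reactant at its lowest located minimum, by 0.1 kcal/mol, which counts as about the same.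

Now I change the treatment of the low modes. This step yields a barrier in free energy (low modes after Grimme, 1 atm) above the reactant at its lowest located minimum at ωB97M-V/def2-TZVP//B3LYP-D3(BJ)/def2-SVP in the gas phase that comes to 46.9 kcal/mol. Going from electronic energy to free energy (low modes after Grimme, 1 atm) at B3LYP-D3(BJ)/def2-SVP in the gas phase moves the barrier, counted from the reactant at its lowest located minimum, by 0.4 kcal/mol, which counts as about the same.

The standard state is the last thing to change. For the harmonic treatment I note a barrier in free energy (harmonic, 1 M) above the reactant at its lowest located minimum at ωB97M-V/def2-TZVP//B3LYP-D3(BJ)/def2-SVP in the gas phase that comes to 47.4 kcal/mol. For the other treatment I note a barrier in free energy (low modes after Grimme, 1 M) above the reactant at its lowest located minimum at ωB97M-V/def2-TZVP//B3LYP-D3(BJ)/def2-SVP in the gas phase that comes to 46.9 kcal/mol.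

Now the starting point. The left side of the drawing is one molecule. The path has a starting minimum of its own, and from there I read a barrier in electronic energy above the minimum at the reactant end of the path at ωB97M-V/def2-TZVP//B3LYP-D3(BJ)/def2-SVP in the gas phase that comes to 47.3 kcal/mol.

Last, I look at where the step leads.

I record a reaction energy of 2.6 kcal/mol in electronic energy between the minima at the two ends of the path at B3LYP-D3(BJ)/def2-SVP in the gas phase.

I finish with a reaction energy of 2.8 kcal/mol in electronic energy between the minima at the two ends of the path at ωB97M-V/def2-TZVP//B3LYP-D3(BJ)/def2-SVP in the gas phase.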